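The question is which bonds change in `C1CC1[C@@H:2]([O:6][CH:9]=[CH2:8])[CH:5]=[CH2:7]>>C1CC1/[CH:2]=[CH:5]\[CH2:7][CH2:8][CH:9]=[O:6]` and what barrier the step has.

C8-C7 has to be made and O6-C2 has to be broken. The reactant `[CH2:8]=[CH:9][O:6][C@@H:2]([CH:5]=[CH2:7])C1CC1` shows where these atoms stand. C2 is a stereocentre: it carries a hydrogen, the cyclopropyl ring, O6 and a vinyl group made of C5 and C7. O6 links C2 to a second vinyl group, made of C9 and C8. The reactant is an allyl vinyl ether, and the step is a Claisen rearrangement. Read from one end to the other, C7, C5, C2, O6, C9 and C8 make an open chain of six atoms with a methylene end at each terminus. The bond to be made joins these two ends, and the bond to be broken is the middle bond of the chain.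

The double bonds have to shift as well. C9-O6 rises to a double bond and C2-C5 rises to a double bond, while C8-C9 drops to a single bond and C5-C7 drops to a single bond. Counted by type, one single bond is lost and one is gained, and two double bonds are lost and two are gained.

The product `[O:6]=[CH:9][CH2:8][CH2:7]/[CH:5]=[CH:2]\C1CC1` shows the result. C9 and O6 form an aldehyde group, C8 and C7 are two methylene groups in a chain, and C5 and C2 carry a double bond, with the cyclopropyl ring on C2. As drawn, the cyclopropyl ring and C7 stand cis on that double bond. C2 is no longer a stereocentre, and the three-membered ring stands intact on both sides of the reaction. At the saddle point the reacting atoms C2, C5, C7, C8, C9 and O6 form a ring of six atoms, a chair.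

Each number in a solvent rests on single points at the gas-phase geometries, in electronic energy at B3LYP-D3(BJ)/def2-SVP, and is set against the gas phase; the barrier is counted from the minimum at the reactant end of the path; up to 0.5 kcal/mol counts as about the same.

For this step the calculation gives a barrier of 24.3 kcal/mol in the gas phase.

Acetonitrile lowers the barrier by 1.0 kcal/mol in the conductor-like model and lowers it by 1.2 kcal/mol in SMD.

Toluene lowers the barrier by 0.5 kcal/mol in the conductor-like model and lowers it by 1.0 kcal/mol in SMD: the first counts as about the same as in the gas phase.

Between the two solvents in the conductor-like model the barrier differs by 0.5 kcal/mol, which counts as about the same.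

Charges are IAO charges.

The labelled atoms are C2, C5, C7, C8, C9 and O6 as drawn: C8-C7 forms, O6-C2 breaks, C9-O6 and C2-C5 rise to double bonds, and C8-C9 and C5-C7 drop to single bonds.

The labelled atoms bear about as much charge, whatever its sign, at the transition state as at the reactant end of the path.

In every 100 steps computed alike whose labelled atoms bear about as much charge, signs aside, at the transition state, acetonitrile in the conductor-like model lowers the barrier in 54, raises it in 13 and leaves it about the same in 33: this step belongs to the 54 with the lower barrier; in SMD acetonitrile lowers this step's barrier.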